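I start from the drawing: `CC(=O)[N-:3]/[N+:5](C)=[N:6]/C.C[Se][CH:9]=[CH2:8]>>C[Se][C@@H:9]1[N:6](C)[N:5](C)[N:3](C(C)=O)[CH2:8]1`. N3 carries the acetyl group and the formal negative charge. N5 carries a methyl group and the formal positive charge. N6 carries a methyl group as well. C9 carries the methylseleno group. C8, its neighbour, is a methylene end. Two new bonds form: N6-C9 and N3-C8. N6-N5 drops to a single bond. C9-C8 drops to a single bond. The product is a five-membered ring of three nitrogens and two carbons.

The step drawn here, read from left to right, is a 1,3-dipolar cycloaddition of an azimine to an alkene. The saddle point between these two ends has the exo shape.

How high is the barrier of this step? In which kind of energy do I quote it? From which zero do I count it?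

I fix my convention now. Unless something else is named, an energy here is an electronic energy at ωB97M-V/def2-TZVP on geometries from B3LYP-D3(BJ)/def2-SVP in the gas phase, and a barrier is counted from the separated molecules. I begin with the bare number: the step faces a barrier in electronic energy above the separated molecules at ωB97M-V/def2-TZVP//B3LYP-D3(BJ)/def2-SVP in the gas phase that comes to 12.6 kcal/mol.

I add zero-point energy and write down a barrier in electronic energy with zero-point energy above the separated molecules at ωB97M-V/def2-TZVP//B3LYP-D3(BJ)/def2-SVP in the gas phase that comes to 14.2 kcal/mol. Enthalpy is my next stop, and there I get a barrier in enthalpy above the separated molecules at ωB97M-V/def2-TZVP//B3LYP-D3(BJ)/def2-SVP in the gas phase that comes to 13.5 kcal/mol.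

The quantity that enters the rate constant is the reversible work, at fixed temperature and pressure, that carries the starting state to the saddle point. With harmonic modes I reach a barrier in free energy (harmonic, 1 atm) above the separated molecules at ωB97M-V/def2-TZVP//B3LYP-D3(BJ)/def2-SVP in the gas phase that comes to 28.2 kcal/mol. Then the low modes get their own treatment, and I land on a barrier in free energy (low modes after Grimme, 1 atm) above the separated molecules at ωB97M-V/def2-TZVP//B3LYP-D3(BJ)/def2-SVP in the gas phase that comes to 28.3 kcal/mol.

I switch the standard state next. The harmonic route reaches a barrier in free energy (harmonic, 1 M) above the separated molecules at ωB97M-V/def2-TZVP//B3LYP-D3(BJ)/def2-SVP in the gas phase that comes to 26.3 kcal/mol. The other route reaches a barrier in free energy (low modes after Grimme, 1 M) above the separated molecules at ωB97M-V/def2-TZVP//B3LYP-D3(BJ)/def2-SVP in the gas phase that comes to 26.4 kcal/mol.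

Now I move the zero. The two partners also form a complex, and I count from that minimum. The bare number there is a barrier in electronic energy above the complex of the two partners at ωB97M-V/def2-TZVP//B3LYP-D3(BJ)/def2-SVP in the gas phase that comes to 20.9 kcal/mol. With the low modes treated, I write down a barrier in free energy (low modes after Grimme, 1 atm) above the complex of the two partners at ωB97M-V/def2-TZVP//B3LYP-D3(BJ)/def2-SVP in the gas phase that comes to 23.3 kcal/mol. I still want the gap between the two zeros.

Counted from the complex of the two partners the barrier in electronic energy at B3LYP-D3(BJ)/def2-SVP in the gas phase is 10.7 kcal/mol higher than counted from the separated molecules. One caution: in a basis of this size each partner borrows the other's basis functions once the two are close, which lowers the complex and the transition state by a few kcal/mol against the separated molecules (basis-set superposition).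

I turn to where the step leads. The step shows a reaction energy in electronic energy between the minima at the two ends of the path at B3LYP-D3(BJ)/def2-SVP in the gas phase that comes to -28.9 kcal/mol. The path also shows a reaction energy in electronic energy between the minima at the two ends of the path at ωB97M-V/def2-TZVP//B3LYP-D3(BJ)/def2-SVP in the gas phase that comes to -32.6 kcal/mol.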